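Start with what sits on the reacting atoms of `[CH3:6][C@@H:5]([O:3][CH:9]=[O:8])c1ccco1`. C5 carries a furan ring and is drawn as a stereocentre; it is bonded to the methyl carbon C6 and to O3, the oxygen that ties it to the formate ester group. O3 is bonded to C9, the formyl carbon, and C9 carries the carbonyl oxygen O8. The whole step, with its labels, is `c1coc([C@@H:5]([CH3:6])[O:3][CH:9]=[O:8])c1>>c1coc([CH:5]=[CH2:6])c1.[O:3]=[CH:9][OH:8]`. The step drawn here, read from left to right, is an ester pyrolysis (syn elimination of an acid from a carboxylic or carbonic ester). One molecule stands on the left and two stand on the right. One of the two is `[CH2:6]=[CH:5]c1ccco1`, a furan with a vinyl group on the ring, C5 and C6 being its two vinyl carbons. The other is `[O:3]=[CH:9][OH:8]`, formic acid, with C9 as its carbon. Two bonds break and one forms. H6-C6 breaks at the methyl carbon, and C5-O3 breaks, which parts the formate unit from the carbon bearing the furan ring. H6-O8 forms, and O8 becomes the hydroxyl oxygen of the acid. C6-C5 rises to a double bond. O3-C9 also rises to a double bond, which makes O3 the carbonyl oxygen of the acid, and C9-O8 drops to a single bond. At the transition state H6, C6, C5, O3, C9 and O8 form a ring of six atoms. The geometries, the harmonic frequencies and the energies all come from one level, B3LYP-D3(BJ)/def2-SVP in the gas phase; for both reaction energies the reactant side's energy is taken off the product side's: a difference between the separate, relaxed molecules of the two sides; the class is one in which one molecule becomes two; each species counts as an ideal gas at 1 atm, 298.15 K. This step's reaction energy: 17.2 kcal/mol in electronic energy, 2.9 kcal/mol in free energy; the correction is -14.3 kcal/mol. One molecule ends as two, so vibration has turned into free motion: the entropy term alone comes to -12.2 kcal/mol; beside the entropy term stands -2.1 kcal/mol of zero-point energy and thermal enthalpy. Taking every class together, over 8,144 computed steps in which one molecule becomes two, none larger than 24 non-hydrogen atoms, the median of the corrections is -15.1 kcal/mol and four in five fall between -17.1 kcal/mol and -13.3 kcal/mol; where no class is known, take 15.1 kcal/mol off the electronic reaction energy and keep a margin of 2.0 kcal/mol. That margin comes from the steps counted, most of which lose a small molecule, and does not hold for every class: many steps that split a molecule take off about 18 kcal/mol. Set apart as this class, 226 counted steps show a median correction of -14.9 kcal/mol, with -15.9 kcal/mol to -14.0 kcal/mol for four in five; this step's own correction lies inside that range. Knowing the class sharpens the estimate: take 14.9 kcal/mol off the electronic reaction energy of a further step to reach the one in free energy, margin 1.0 kcal/mol (how far that range reaches from its median); both margins are on the correction between the two kinds of energy, neither on the level's own error. The coarser rule, worked on this step, gives 2.1 kcal/mol where the calculation has 2.9 kcal/mol: 0.8 kcal/mol apart, inside the coarser rule's margin of 2.0 kcal/mol. The class's rule yields 17.2 kcal/mol less 14.9 kcal/mol, that is 2.3 kcal/mol, and leaves 0.6 kcal/mol to the computed 2.9 kcal/mol: inside the class's margin of 1.0 kcal/mol; here the class's rule comes nearer.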